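Note to self: the reacting carbon is a methylene bearing a hydroxyl group, and its other neighbour is a quaternary carbon, as drawn in `C#CC(C)(C)[CH2:6][OH:5]>>C#CC(C)(C)[CH:6]=[O:5].[H][H]`. The class of this step gathers steps that start from one molecule, drawn from two public data sets and recomputed alike, in each of which, as here, a hydrogen-hydrogen bond forms, a carbon-hydrogen bond breaks, a hydrogen-oxygen bond breaks and a carbon-oxygen single bond becomes a double bond. Membership goes by the changing bonds and by which of them share an atom, not by what else the molecule bears; the largest member has 9 non-hydrogen atoms.

Now the atoms, starting from `C#CC(C)(C)[CH2:6][OH:5]`, a primary alcohol. C6 carries H6, a second hydrogen and O5, and O5 carries H5. The quaternary carbon next to C6 bears two methyl groups and an ethynyl group, which puts the carbon-carbon triple bond one atom away from C6. Every species is drawn neutral, with no formal charge on any atom. H6 and H5 start on different heavy atoms, but C6 and O5 are bonded to each other, so the two hydrogens sit on neighbouring atoms. Two bonds break: C6-H6 and O5-H5. The two freed hydrogens pair up, H5-H6 forms, and that new molecule is `[H][H]`. At the saddle point the reacting atoms C6, O5, H5 and H6 form a ring of four atoms. C6-O5 rises to a double bond, which gives the aldehyde `C#CC(C)(C)[CH:6]=[O:5]`: C6 now bears one hydrogen, and O5 bears none.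

The geometries come from B3LYP-D3(BJ)/def2-SVP; the barriers, electronic energies in the gas phase, count from the minimum at the reactant end of the path. This step's barrier reads 92.1 kcal/mol at M06-2X/def2-TZVP and 90.6 kcal/mol at ωB97M-V/def2-TZVP, a move by -1.5 kcal/mol. Its class, 106 steps computed alike, has a median of -1.8 kcal/mol for that change, with eight of ten from -2.7 kcal/mol to -1.4 kcal/mol: this step lies inside that span. For a next step of this class computed alike: add the class's median to the barrier at M06-2X/def2-TZVP and allow for 0.9 kcal/mol: in eight of ten or more of these steps the sum lay that near the barrier at ωB97M-V/def2-TZVP. If nothing is added, this step's barrier at M06-2X/def2-TZVP is 1.5 kcal/mol off the one at ωB97M-V/def2-TZVP; the class's median added gives a sum of 90.3 kcal/mol, 0.3 kcal/mol away: within the allowance. This step is itself among the 106 steps counted.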